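`COC(=O)[C:7]([C:6](C[Si](C)(C)C)=[CH2:4])=[N+:1]=[N-:9]`

Which bonds are made and broken between the labelled atoms C4, C6, C7, N1 and N9 in `COC(=O)[C:7]([C:6](C[Si](C)(C)C)=[CH2:4])=[N+:1]=[N-:9]>>COC(=O)[C:7]1=[C:6](C[Si](C)(C)C)[CH2:4][N:9]=[N:1]1`? The step drawn here, read from left to right, is a 1,5-electrocyclisation of a vinyldiazo compound to a 3H-pyrazole. The answer starts with the new bond: C4-N9 forms, and it is the one bond that the drawing adds. Nothing leaves the molecule, and reactant and product have the same formula. In the same step C4-C6 and C7-N1 drop to single bonds and C6-C7 rises to a double bond. The reactant is one open-chain molecule, and the reacting atoms lie in an unbranched run: C4, C6, C7, N1, N9. C4 is a terminal methylene carbon with two hydrogens, double-bonded to C6. C6 carries no hydrogen; beside C4 and C7 it bears a trimethylsilylmethyl group, whose methylene carbon links it to silicon. C7 is the diazo carbon: it carries a methyl ester group through the carbonyl carbon, has a single bond to C6 as drawn, and is double-bonded to N1. N1 is the central nitrogen of the diazo unit and bears the formal positive charge. N9, at the end of the run, is bonded to N1 alone and bears the formal negative charge. The two ends of the run, C4 and N9, are the atoms that meet, and neither carries a substituent. The product is a neutral ring of five atoms with no formal charges as drawn. C4 is now a ring methylene between C6 and N9, with its two hydrogens, and a nitrogen-nitrogen double bond stands in the ring. Both barriers are electronic energies in the gas phase, counted from the reactant at its lowest located minimum, on geometries from B3LYP-D3(BJ)/def2-SVP. At B3LYP-D3(BJ)/def2-SVP this step's barrier is 23.3 kcal/mol, at ωB97M-V/def2-TZVP 25.1 kcal/mol: a move by +1.8 kcal/mol. For that change the class's median is +0.5 kcal/mol over 54 steps computed alike; eight of ten lie between -0.5 kcal/mol and +1.0 kcal/mol; this step lies over the upper end of that span. The class's median move, +0.5 kcal/mol, is small: what counts on a next step of this class computed alike is the allowance: the barrier at B3LYP-D3(BJ)/def2-SVP with the median added came within 1.0 kcal/mol of the barrier at ωB97M-V/def2-TZVP in eight of ten or more of these steps. On this step itself 23.3 kcal/mol with the median added gives 23.8 kcal/mol, 1.3 kcal/mol from the 25.1 kcal/mol at ωB97M-V/def2-TZVP: outside that allowance; with nothing added the two barriers lie 1.8 kcal/mol apart; this step is one of the 54 steps counted.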